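We write the step on the board: `[C:9]([C@@H](O)c1ccc([N+]([O-])=O)cc1)(=[CH2:3])C(=O)c1ccc(cc1)OC.C[C:2](C)C>>c1c(C(=O)[C:9]([CH2:3][C:2](C)(C)C)[C@H](c2ccc([N+](=O)[O-])cc2)O)ccc(c1)OC`. C3-C2 is the bond that has to form, and C3-C9 falls to a single bond; no bond breaks outright. In kind, the step is an attack of a carbon radical at the unsubstituted end of an alkene that bears a carbonyl group.

Now we look at the neighbours of the reacting atoms. C3 is a methylene carbon, with two hydrogens and C9 as its one carbon neighbour. C9 carries the carbonyl carbon of the aryl ketone, whose ring bears a methoxy group, and a carbon with a hydroxyl group and a nitrophenyl ring. C2, in the tert-butyl radical, carries three methyl groups. In the product, C2 has four carbon neighbours and C9 bears the unpaired electron.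

So we put three questions on the board. How close do C2 and C3 come at the saddle point? How far has C3-C9 stretched there? And what is the barrier?

The optimised transition state shows a C3-C2 length of 2.32 Å at the transition state and C3-C9 at 1.36 Å at the saddle point. Next to these we write the double bond of the substrate, with C3-C9 of length 1.33 Å at the path's reactant end. The opposite column of our board holds C3-C2 at 1.56 Å at the path's end and C3-C9 at 1.49 Å at the product end of the path.

Now we turn to the energies. A neural network potential named OrbMol v2 supplied both geometries and energies. For all that comes next, counting starts at the complex of both partners, with gas-phase electronic energy. The calculation gives a barrier that comes to 2.7 kcal/mol. And what does the whole step give? For the two sides of the board we write a -25.6 kcal/mol reaction energy from start to end of the path. One arrangement and conformer of the partners was followed, and a lower one is not ruled out. The potential was trained to match ωB97M-V/def2-TZVPD.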